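How do these two molecules become one ring, and how high is the climb on the way?

Start at the reactant end, with the two molecules as drawn and every bond still in its drawn place: `CC[N+:4](=[CH2:5])[O-:6].FC(F)(F)[N:9]=[CH2:2]>>CC[N:4]1[CH2:5][N:9](C(F)(F)F)[CH2:2][O:6]1`. As drawn, from left to right, this step is a 1,3-dipolar cycloaddition of a nitrone to an imine.

Read the left side atom by atom. In `[CH2:5]=[N+:4]([O-:6])CC` the nitrogen N4 carries an ethyl group and a formal positive charge; it is joined by a double bond to the methylene carbon C5 and by a single bond to O6, which carries the formal negative charge. In `[CH2:2]=[N:9]C(F)(F)F` the nitrogen N9 carries the trifluoromethyl group and is joined by a double bond to the methylene carbon C2.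

Now read the right side. C5 is bonded to N9 there, and O6 is bonded to C2, so two new bonds form: C5-N9 and O6-C2. The ring closes with five atoms, in the sequence N4, C5, N9, C2, O6. C5 ends up between N4 and N9, and C2 ends up between N9 and O6. C5-N4 drops to a single bond. N9-C2 drops to a single bond as well. The formal charges on N4 and O6 are gone on the right, N4 keeps its ethyl group, and N9 keeps the trifluoromethyl group.

The path that the calculation follows runs through the endo transition state, with the reacting atoms in a ring of five. Two conventions are needed to read its numbers. The level is B3LYP-D3(BJ)/def2-SVP in the gas phase and the energies are given in electronic energy, unless something else is named; a barrier is counted from the complex of the two partners. Bond orders are Wiberg bond orders in the IAO basis.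

Now put your eye on the two gaps that the new bonds have to span, C5-N9 and O6-C2. 4% into the stretch of the path in which the bonds change, the electronic energy at B3LYP-D3(BJ)/def2-SVP in the gas phase stands at 1.7 kcal/mol above the complex of the two partners; C5-N9 is 2.66 Å long (bond order 0.06), O6-C2 is 2.30 Å long (0.15).

C5, N9, O6 and C2 are the four atoms to keep watching.

Where on the path does the transition state lie? The transition state comes at 54% of the stretch of the path in which the bonds change. Judged by how far the bond changes have come, the transition state is central. Along the path the bonds change in one stage.

How high does that transition state stand? The calculation gives a 9.9 kcal/mol barrier in electronic energy above the complex of the two partners at B3LYP-D3(BJ)/def2-SVP in the gas phase, and beside it stands a 10.7 kcal/mol barrier in electronic energy above the complex of the two partners at ωB97M-V/def2-TZVP//B3LYP-D3(BJ)/def2-SVP in the gas phase.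

Look again at C5-N9 and O6-C2, past the transition state. 77% into the stretch of the path in which the bonds change, the electronic energy at B3LYP-D3(BJ)/def2-SVP in the gas phase stands at 2.7 kcal/mol above the complex of the two partners; C5-N9 is 1.83 Å long (bond order 0.65), O6-C2 is 1.61 Å long (0.78). The point at 77% of that stretch is not the path's end: its energy stands 20.0 kcal/mol above the minimum at the product end of the path. The step has a reaction energy in electronic energy between the minima at the two ends of the path at B3LYP-D3(BJ)/def2-SVP in the gas phase that comes to -17.3 kcal/mol.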